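`O=[N+]([O-])c1cccc([C:5]#[N+:6][O-:8])c1.O=C[C:4](Cl)=[CH2:2]`

C4 of `O=C[C:4](Cl)=[CH2:2]` carries a chlorine atom and an aldehyde group, and the other alkene carbon, C2, is a methylene end. In `O=[N+]([O-])c1cccc([C:5]#[N+:6][O-:8])c1`, C5 carries a benzene ring with a nitro group in the meta position, and a triple bond joins C5 to N6, which has a positive formal charge and is bonded to O8, which has a negative one. The step as drawn is `O=[N+]([O-])c1cccc([C:5]#[N+:6][O-:8])c1.O=C[C:4](Cl)=[CH2:2]>>O=C[C@@:4]1(Cl)[O:8][N:6]=[C:5](c2cccc([N+](=O)[O-])c2)[CH2:2]1`.

Which bonds change? C5-C2 and O8-C4 are the two new bonds, C2-C4 drops to a single bond, and C5-N6 drops from a triple to a double bond. The product holds a ring of five atoms: C4, O8, N6, C5 and C2. As drawn, from left to right, this step is a 1,3-dipolar cycloaddition of a nitrile oxide to an alkene.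

How high is the barrier of this step, and does one number answer that once the kind of energy and the level change? At the saddle point the reacting atoms form a ring of five atoms, and the carbonyl group on C4 is s-cis, its oxygen on the same side of its bond to C4 as the double bond C2-C4. Unless the sentence names something else, read every energy as electronic energy at ωB97M-V/def2-TZVP on geometries from B3LYP-D3(BJ)/def2-SVP in the gas phase and every barrier as measured from the separated molecules. The calculation finds for this saddle point a 10.2 kcal/mol barrier at ωB97M-V/def2-TZVP//B3LYP-D3(BJ)/def2-SVP in the gas phase, in electronic energy, above the separated molecules.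

What happens when the kind of energy changes? Zero-point energy is the first term to enter, and with it the step has an 11.0 kcal/mol barrier at ωB97M-V/def2-TZVP//B3LYP-D3(BJ)/def2-SVP in the gas phase, in electronic energy with zero-point energy, above the separated molecules. The barrier, counted from the separated molecules, moves by 0.8 kcal/mol when electronic energy with zero-point energy takes the place of electronic energy at B3LYP-D3(BJ)/def2-SVP in the gas phase: the two values count as about the same. Enthalpy comes next, with a 10.7 kcal/mol barrier at ωB97M-V/def2-TZVP//B3LYP-D3(BJ)/def2-SVP in the gas phase, in enthalpy, above the separated molecules. The barrier, counted from the separated molecules, moves by 0.5 kcal/mol when enthalpy takes the place of electronic energy at B3LYP-D3(BJ)/def2-SVP in the gas phase: the two values count as about the same.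

And free energy? The free energy of activation is the difference in Gibbs free energy between the saddle point and the separated molecules in their standard state. Here the step has a 23.7 kcal/mol barrier at ωB97M-V/def2-TZVP//B3LYP-D3(BJ)/def2-SVP in the gas phase, in free energy (harmonic, 1 atm), above the separated molecules. The barrier, counted from the separated molecules, rises by 13.5 kcal/mol when free energy (harmonic, 1 atm) takes the place of electronic energy at B3LYP-D3(BJ)/def2-SVP in the gas phase. The treatment of the low modes is the next choice, and it yields a 24.7 kcal/mol barrier at ωB97M-V/def2-TZVP//B3LYP-D3(BJ)/def2-SVP in the gas phase, in free energy (low modes after Grimme, 1 atm), above the separated molecules. The standard state is the last choice, and it yields a 21.8 kcal/mol barrier at ωB97M-V/def2-TZVP//B3LYP-D3(BJ)/def2-SVP in the gas phase, in free energy (harmonic, 1 M), above the separated molecules. Beside it stands a 22.8 kcal/mol barrier at ωB97M-V/def2-TZVP//B3LYP-D3(BJ)/def2-SVP in the gas phase, in free energy (low modes after Grimme, 1 M), above the separated molecules. The barrier, counted from the separated molecules, rises by 12.6 kcal/mol when free energy (low modes after Grimme, 1 M) takes the place of electronic energy at B3LYP-D3(BJ)/def2-SVP in the gas phase.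

What does the level of theory do to the same structures? Keeping the structures of the saddle point and of the minima on both sides as B3LYP-D3(BJ)/def2-SVP gave them, the barrier in electronic energy above the separated molecules in the gas phase is 4.6 kcal/mol at B3LYP-D3(BJ)/def2-SVP, 4.9 kcal/mol at PBE0-D3(BJ)/def2-SVP, 11.9 kcal/mol at ωB97X-D/def2-TZVP and 10.2 kcal/mol at ωB97M-V/def2-TZVP. Set against the level of the geometries, in electronic energy in the gas phase, the change from B3LYP-D3(BJ)/def2-SVP to PBE0-D3(BJ)/def2-SVP//B3LYP-D3(BJ)/def2-SVP moves the barrier, counted from the separated molecules, by 0.3 kcal/mol: the two values count as about the same. In electronic energy in the gas phase, the change from B3LYP-D3(BJ)/def2-SVP to ωB97X-D/def2-TZVP//B3LYP-D3(BJ)/def2-SVP raises the barrier, counted from the separated molecules, by 7.3 kcal/mol.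

Where does the step lead? The path has a -36.0 kcal/mol reaction energy at B3LYP-D3(BJ)/def2-SVP in the gas phase, in electronic energy, between the minima at the two ends of the path. The calculation also finds a -46.6 kcal/mol reaction energy at ωB97M-V/def2-TZVP//B3LYP-D3(BJ)/def2-SVP in the gas phase, in electronic energy, between the minima at the two ends of the path.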